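The forecaster thought at once of a thermal ring closure of a conjugated triene. That is a fair place to start, and the drawn structures let anyone follow the bookkeeping. The open chain is `CCC/[CH:3]=[CH:8]/[CH:5]=[CH:9]\[CH:4]=[CH2:6]`, a run of six carbons carrying three double bonds, with a propyl group on C3 at one end and a plain methylene, C6, at the other. The product is `CCC[C@H:3]1[CH2:6][CH:4]=[CH:9][CH:5]=[CH:8]1`, a six-membered ring with two double bonds, and the propyl group now stands on a carbon with four single bonds.

Reading one drawing against the other gives the list of changes. C6-C3 forms, and it is the only new bond. C6-C4 drops to a single bond, C9-C5 drops to a single bond, and C8-C3 drops to a single bond. C4-C9 rises to a double bond, and C5-C8 rises to a double bond. No bond breaks outright. The double bond in the middle of the chain, between C9 and C5, is drawn cis, so the two ends lie on the same side of it.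

The forecaster reasoned that this cis arrangement would let the two ends reach each other once the outer single bonds had turned. It thought that six electrons would move around the ring in one cyclic motion. To the forecaster the propyl chain was only a weak perturbation, an ordinary alkyl group on a carbon that should tolerate becoming tetrahedral. The forecaster therefore expected a barrier close to that of the unsubstituted parent triene. It reasoned that a small extra cost should come from freezing the chain and the inner rotations, since the reference would be the extended, most stable form of the reactant. On the geometry, the forecaster argued that the forming bond should still be long at the top of the climb, because the stabilization would come from cyclic delocalization and not from sigma bonding. The forecaster pictured a geometry intermediate between open triene and ring, and its guess for the transition state was central.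

Now to the calculation, starting with the shape of the route from chain to ring: the path has a single stage. The saddle point on it is marked by a single imaginary frequency of 518i cm-1. The question a bench chemist asks next is how close the two ends have come there. The optimised structure has a C6-C3 distance of 2.27 Å at the transition state, against a C6-C3 distance of 1.54 Å at the product end of the path. The blind forecast of 2.20 Å for C6-C3 at the transition state is 0.07 Å shorter than the calculated value and counts as a hit.

A distance alone says nothing about the other five bonds of the reacting chain, and for those one needs bond orders. A word on definitions: the charges are IAO charges and the bond orders are of Wiberg's kind, in the IAO basis, at B3LYP-D3(BJ)/def2-SVP. The new link shows a C6-C3 bond order of 0.42 at the transition state. The three bonds drawn double in the open chain come out with a C6-C4 bond order of 1.47, a C9-C5 bond order of 1.41 and a C8-C3 bond order of 1.43. The two drawn single in the chain and double in the ring have a C4-C9 bond order of 1.44 and a C5-C8 bond order of 1.45. The charges on the two ends can be read beside these. C6 carries -0.28 e on C6 at the reactant end of the path and -0.28 e on C6 at the transition state. For C3 the values are -0.11 e on C3 at the reactant end of the path and -0.10 e on C3 at the transition state. Measured against the finished ring, C6-C3 has covered 41% of the way to its product bond order. On where the saddle point lies between chain and ring, the blind forecast that the transition state would be central holds: the transition state is central.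

That leaves the energies, and their convention has to be fixed beforehand: barriers are counted from the reactant at its lowest located minimum; unless something else is named they are given in free energy (low modes after Grimme, 1 M), in the gas phase, at ωB97M-V/def2-TZVP//B3LYP-D3(BJ)/def2-SVP. For the closure as a whole the calculation finds a reaction energy in free energy (low modes after Grimme, 1 M) between the separate, relaxed molecules of the two sides at ωB97M-V/def2-TZVP//B3LYP-D3(BJ)/def2-SVP in the gas phase that comes to -14.0 kcal/mol. A surrounding medium was tried as well: going from the gas phase to a conductor-like polarizable continuum model of toluene at B3LYP-D3(BJ)/def2-SVP, in electronic energy, moves the barrier, counted from the reactant at its lowest located minimum, by 0.1 kcal/mol, which counts as about the same. In the other medium, going from the gas phase to a conductor-like polarizable continuum model of acetonitrile at B3LYP-D3(BJ)/def2-SVP, in electronic energy, moves the barrier, counted from the reactant at its lowest located minimum, by 0.2 kcal/mol, which counts as about the same. The height of the climb itself comes out as a barrier of 31.7 kcal/mol in free energy (low modes after Grimme, 1 M) above the reactant at its lowest located minimum at ωB97M-V/def2-TZVP//B3LYP-D3(BJ)/def2-SVP in the gas phase. The blind forecast of 31.0 kcal/mol for the barrier in free energy (low modes after Grimme, 1 M) above the reactant at its lowest located minimum at ωB97M-V/def2-TZVP//B3LYP-D3(BJ)/def2-SVP in the gas phase lies 0.7 kcal/mol under the calculated value and counts as a hit.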